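`CCOC(=O)/[CH:6]=[CH:4]/[CH2:1][N:2]=[N+:7]=[N-:5]`

Bonds to account for: N5-C6 to make, N2-C1 to break, in `CCOC(=O)/[CH:6]=[CH:4]/[CH2:1][N:2]=[N+:7]=[N-:5]>>CCOC(=O)[C@H:6]([CH:4]=[CH2:1])[N:5]=[N+:7]=[N-:2]`. As drawn, from left to right, this step is a [3,3]-sigmatropic shift of an allylic azide (Winstein rearrangement).

The reactant is the ethyl ester of a four-carbon chain: the ester carbon sits on C6, C6 is double-bonded to C4, and C4 carries C1, a methylene with the azide attached through N2. The ester group on C6 and the methylene C1 are drawn trans across that double bond. The azide runs N2, N7, N5, with the formal plus charge on N7 and the formal minus charge on N5, its free end. C1-C4 rises to a double bond and C4-C6 drops to a single bond, which leaves C1 as a methylene end in the product. In the product C6 carries one hydrogen, the ester group, N5 and the vinyl group, and it is drawn as a stereocentre of one configuration. The azide there runs N5, N7, N2, with N2 as its free end and the formal minus charge on N2.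

Barriers are heights above the reactant at its lowest located minimum; every barrier here is an electronic energy at B3LYP-D3(BJ)/def2-SVP; every structure stays as optimised in the gas phase; a solvent model changes the energy alone. For this step a barrier of 27.4 kcal/mol in the gas phase stands beside one of 26.9 kcal/mol in a conductor-like polarizable continuum model of acetonitrile; that makes a shift of -0.5 kcal/mol. With 140 steps of this class counted, the shift of the barrier has -1.7 kcal/mol as its median and -2.6 kcal/mol to -0.7 kcal/mol as the span of eight in ten; this step is one of the counted; it lies above that span. Turning to a further step of this class, its barrier in the gas phase less 1.7 kcal/mol stands for the one in the conductor-like model of acetonitrile; the margin on that is 1.0 kcal/mol, the farthest that the span runs from its median; that margin is on the change of medium alone; the margin of this class is larger than half of its median shift (1.0 kcal/mol against 1.7 kcal/mol): in eight of ten counted steps the barrier shifts the same way, by -2.6 kcal/mol at one end and -0.7 kcal/mol at the other. With this step's own numbers the rule reads 27.4 kcal/mol less 1.7 kcal/mol, or 25.7 kcal/mol; the calculation in the conductor-like model of acetonitrile gives 26.9 kcal/mol, and that leaves 1.2 kcal/mol, outside the margin; the barrier in the gas phase, left as it is, lies 0.5 kcal/mol from the value computed in the conductor-like model of acetonitrile: nearer than the rule's estimate.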